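Start with the drawing: a small three-atom unit, `[CH:2]#[N+:3][NH-:5]`, and a trisubstituted alkene, `CC(C)C[CH:8]=[C:1](C)C`. In the small partner C2 carries one hydrogen and is triple-bonded to N3, which bears the positive formal charge, and N5 carries one hydrogen and the negative formal charge. In the alkene the double bond joins C1 and C8. C1 carries two methyl groups and no hydrogen, while C8 carries one hydrogen and an isobutyl group. So the small partner has a carbon end and a nitrogen end, and the two ends of the alkene differ in what they carry.

Each end of the small partner has to find an end of the alkene, and that can happen in two ways. On the methyl-bearing carbon at nitrogen path, C2-C8 forms and N5-C1 forms, which closes `CC(C)C[C@@H:8]1[CH:2]=[N:3][NH:5][C:1]1(C)C`. On the methyl-bearing carbon at carbon path, C2-C1 forms and N5-C8 forms, which closes `CC(C)C[C@@H:8]1[NH:5][N:3]=[CH:2][C:1]1(C)C`. In both products the ring holds five atoms, C2 and N3 are joined by a double bond, and C1 and C8 by a single one. The carbon with the two methyl groups ends up next to N5 on one path and next to C2 on the other.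

The forecaster reasoned that the new carbon-carbon bond would be the tighter one at the transition state and the new nitrogen-carbon bond the longer, more forgiving one. It thought that the two methyl groups on C1 would get in the way if C2 had to reach that carbon. Sending N5 to C1 should leave the quaternary carbon at the looser end of the new ring, and C2 should then be free to attack C8. Next the forecaster argued that the filled orbital of the alkene would have its larger lobe on C8 and that the empty orbital of the small partner would have its larger lobe on C2. Matching the large lobes would again pair C2 with C8 and N5 with C1. The forecaster expected that the methyl-bearing carbon at nitrogen path would have the lower barrier, and it guessed a figure for the gap.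

Energies are given in electronic energy at ωB97M-V/def2-TZVP//B3LYP-D3(BJ)/def2-SVP in the gas phase and a barrier is counted from the separated molecules, unless something else is named. On the choice of path, the blind forecast that the methyl-bearing carbon at nitrogen path would have the lower barrier holds: the barrier in electronic energy above the separated molecules at ωB97M-V/def2-TZVP//B3LYP-D3(BJ)/def2-SVP in the gas phase on the methyl-bearing carbon at carbon path, 11.8 kcal/mol, is higher than that on the methyl-bearing carbon at nitrogen path, 10.1 kcal/mol. The blind forecast of 3.0 kcal/mol for the gap by which the methyl-bearing carbon at nitrogen path would lie below the other, both barriers taken in electronic energy above the separated molecules at ωB97M-V/def2-TZVP//B3LYP-D3(BJ)/def2-SVP in the gas phase, came out 1.3 kcal/mol too large, which counts as a hit.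

Next, what the two transition states look like. The bond orders are of Wiberg's kind, in the IAO basis, at B3LYP-D3(BJ)/def2-SVP. On each path the reacting atoms form a ring of five atoms at the transition state. Take the path that puts the methyl-bearing carbon at nitrogen. The optimised structure has 2.23 Å for C2-C8 and 2.54 Å for N5-C1 at the transition state of the methyl-bearing carbon at nitrogen path. In that structure C2-C8 has made 28% of its change in bond order, and N5-C1 has made 18% of its change in bond order. The rival structure has 2.23 Å for C2-C1 and 2.51 Å for N5-C8 at the transition state of the methyl-bearing carbon at carbon path. In that one C2-C1 has made 28% of its change in bond order, and N5-C8 has made 21% of its change in bond order. Where do these structures sit on the way from the partners to the ring? The transition state is early in both paths.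

Now the two paths side by side. The methyl-bearing carbon at nitrogen path is favoured over the methyl-bearing carbon at carbon path, of the paths computed. Put as a gap, the barrier in electronic energy above the separated molecules at ωB97M-V/def2-TZVP//B3LYP-D3(BJ)/def2-SVP in the gas phase of the methyl-bearing carbon at carbon path lies 1.7 kcal/mol above that of the methyl-bearing carbon at nitrogen path. What about the products, once the ring is closed? The reaction energy in electronic energy between the separate, relaxed molecules of the two sides at ωB97M-V/def2-TZVP//B3LYP-D3(BJ)/def2-SVP in the gas phase on the methyl-bearing carbon at nitrogen path, -67.8 kcal/mol, and that on the methyl-bearing carbon at carbon path, -67.2 kcal/mol, are about the same. Beside the main energies stands the pair from the method that gave the geometries: the barrier in electronic energy above the separated molecules at B3LYP-D3(BJ)/def2-SVP in the gas phase on the methyl-bearing carbon at nitrogen path, 6.7 kcal/mol, is lower than that on the methyl-bearing carbon at carbon path, 8.3 kcal/mol.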